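How high is the barrier of this copper step? To answer, begin with the drawing of start and end.

`[CuH:3]<-1(<-[C:1]2N(c3c(C)cccc3C)C=CN2c2c(C)cccc2C)<-[CH:4](=[CH2:5]1)CN(C)C(=O)[C@@]1(c2cscc2)C[C@H]1CN>>[Cu:3]([C@H:4]([CH3:5])CN(C)C(=O)[C@@]1(c2cscc2)C[C@H]1CN)<-[C:1]1N(C=CN1c1c(C)cccc1C)c1c(C)cccc1C`

The step is the shift of a hydride from copper to the end carbon of a bound alkene. Now read off what sits on the metal. At the start Cu3 holds a dixylyl imidazolylidene carbene, and the same copper carries H3 and holds the alkene C4-C5 side-on. C5 bears only hydrogens. C4 bears the side chain, a tertiary amide whose carbonyl sits on a cyclopropane, and that ring carries a thiophene and an aminomethyl group. In the end drawing copper sits on C4 as an alkyl, still holding the carbene, and C5 has become a methyl group. In the drawing C5-H3 forms while Cu3-H3 and Cu3-C5 break. The atoms that move are H3, C5 and the copper, while the amide, the cyclopropane and the thiophene stay out of the change.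

The drawing leaves some matters open. Does the alkene also add the other way round? The direction of addition was set by the drawing and not found by the calculation, and the direction with Cu3 on C5 is not told here. Does the free amine or the thiophene enter as another site? No other reactive group of the molecule was tried. Which spin state does the complex take? The complex was taken as a singlet throughout.

The neural network potential OrbMol v2 provided both geometries and energies; OrbMol v2 approximates ωB97M-V/def2-TZVPD; a small network taught at this level on similar steps corrected energies and geometries alike.

Now follow the shape along the path, taking H3 first. Cu3-H3 runs from 1.57 Å in the first minimum to 1.62 Å at the saddle point. C5-H3 goes from 1.56 Å at the transition state to 1.09 Å in the second minimum. Then come the alkene carbons and their hold on the metal. In the first minimum Cu3-C5 is 2.03 Å, at the saddle point 2.03 Å, in the second minimum 3.05 Å. C4-C5 is 1.38 Å in the first minimum, 1.45 Å at the saddle and 1.53 Å in the second minimum. Last come the carbene carbon and the new alkyl bond. At the transition state Cu3-C1 is 1.90 Å, in the second minimum 1.93 Å, and in the second minimum Cu3-C4 comes to 1.95 Å.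

Now return to the opening question.

Gas-phase electronic energy is meant, measured from the starting minimum.

The answer is a barrier that comes to 15.8 kcal/mol.

One starting conformer stands behind the barrier.

The end lies 17.0 kcal/mol below the start, which leaves a barrier of 32.8 kcal/mol for the way back. Zero-point energy is not part of the electronic energies, and a hydrogen moves in this step.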